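In `C=C/C=C/[c:8]1o[cH:2][cH:7][cH:6]1.CNC(=O)[CH:5]=[CH2:3]>>C=C/C=C/[C@@:8]12O[C@@H:2]([CH:7]=[CH:6]1)[CH2:3][C@H:5]2C(=O)NC`, two bonds have to be made, C8-C5 and C2-C3. C5-C3 drops to a single bond. In the five-membered ring, C8-C6 drops to a single bond, C7-C2 drops to a single bond, and C6-C7 rises to a double bond. C8 carries the butadienyl chain, and C5 carries the methylcarbamoyl group. In the product the ring oxygen bridges C8 and C2.

As drawn, from left to right, this step is a Diels-Alder reaction.

The reacting atoms form a ring of six atoms at the transition state, and that transition state is endo.

How high is the saddle point on the way to the product? Three things have to be named with any answer: the kind of energy, the zero of the count, and the method. Unless something else is named, barriers are counted from the separated molecules and given in electronic energy, in the gas phase, at ωB97M-V/def2-TZVP//B3LYP-D3(BJ)/def2-SVP. On that count the climb amounts to a barrier of 17.7 kcal/mol at ωB97M-V/def2-TZVP//B3LYP-D3(BJ)/def2-SVP in the gas phase, in electronic energy, above the separated molecules.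

What happens when the bare electronic energy gives way to the next kind? With zero-point energy included, the saddle point stands at a barrier of 18.9 kcal/mol at ωB97M-V/def2-TZVP//B3LYP-D3(BJ)/def2-SVP in the gas phase, in electronic energy with zero-point energy, above the separated molecules.

What of enthalpy? The enthalpy of activation is the enthalpy of the transition state minus the enthalpy of the starting point. The calculation places the climb at a barrier of 18.2 kcal/mol at ωB97M-V/def2-TZVP//B3LYP-D3(BJ)/def2-SVP in the gas phase, in enthalpy, above the separated molecules.

And free energy? The harmonic treatment yields a barrier of 32.4 kcal/mol at ωB97M-V/def2-TZVP//B3LYP-D3(BJ)/def2-SVP in the gas phase, in free energy (harmonic, 1 atm), above the separated molecules. Handling the low modes after Grimme yields a barrier of 33.1 kcal/mol at ωB97M-V/def2-TZVP//B3LYP-D3(BJ)/def2-SVP in the gas phase, in free energy (low modes after Grimme, 1 atm), above the separated molecules.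

What does the standard state do? The harmonic count now comes to a barrier of 30.5 kcal/mol at ωB97M-V/def2-TZVP//B3LYP-D3(BJ)/def2-SVP in the gas phase, in free energy (harmonic, 1 M), above the separated molecules. With the low modes after Grimme, the saddle point stands at a barrier of 31.2 kcal/mol at ωB97M-V/def2-TZVP//B3LYP-D3(BJ)/def2-SVP in the gas phase, in free energy (low modes after Grimme, 1 M), above the separated molecules.

From where is each of these counted? Up to here the zero has been the separated molecules. The two partners also form a complex, a minimum at the reactant end of the path, and that minimum is a zero of its own. In electronic energy, this zero yields a barrier of 23.4 kcal/mol at ωB97M-V/def2-TZVP//B3LYP-D3(BJ)/def2-SVP in the gas phase, in electronic energy, above the complex of the two partners. In free energy with the low modes after Grimme, it carries a barrier of 25.5 kcal/mol at ωB97M-V/def2-TZVP//B3LYP-D3(BJ)/def2-SVP in the gas phase, in free energy (low modes after Grimme, 1 M), above the complex of the two partners.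

Where does the step lead? The step closes with a -5.5 kcal/mol reaction energy at ωB97M-V/def2-TZVP//B3LYP-D3(BJ)/def2-SVP in the gas phase, in electronic energy, between the minima at the two ends of the path. The same path shows a 3.1 kcal/mol reaction energy at B3LYP-D3(BJ)/def2-SVP in the gas phase, in electronic energy, between the minima at the two ends of the path.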